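The forecaster had the drawn structures, the bonds that change and the question in front of it, and every number of the calculation was hidden from it. The step as drawn is `CC(C)c1cnn2c(NCc3ccccc3)cc(N[C@H]3C[N@@H+:1]([C@](Oc4ccccc4)(OC(C)(C)C)[O-:6])C[C@H]3O)nc12.c1cc[c:8](=[O:3])[nH:4]c1>>c1c(CNc2cc(N[C@H]3C[N:1]([C@@]([OH:6])(OC(C)(C)C)Oc4ccccc4)C[C@H]3O)nc3c(C(C)C)cnn23)cccc1.[c:8]1(cccc[n:4]1)[OH:3]`.

In the substrate, N1 bears H1 and a formal positive charge, and O6 bears a formal negative charge. In the pyridone, N4 bears H4, and O3 is the carbonyl oxygen on C8. Between the two sides O6-H4 and H1-O3 form, while N1-H1 and N4-H4 break. The change drawn is a proton relay through 2-pyridone that turns a zwitterionic tetrahedral adduct into the neutral one.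

What should the step cost? The forecaster reasoned that separated charges on nearby atoms were highly unfavourable in the gas phase. It expected the neutralising of both charges to more than pay for turning the pyridone into its hydroxy tautomer. With so large a driving force and the partners arranged in a ring, the barrier should be low. The forecaster thought the cost would lie mainly in distorting that ring and in disturbing the amide pattern of the pyridone.

How far should each proton have moved at the transition state? The forecaster reasoned that the oxyanion O6 was the strongest driver. So H4 should stand well away from N4, with N4-H4 strongly stretched. The forecaster judged that O3 would become basic only once N4 lost its proton. N1-H1 should therefore be only moderately stretched.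

Now the calculation. The coordinates and energies are those of a neural network potential named OrbMol v2. The scale is gas-phase electronic energy, from the minimum on the reactant side; at the start of the path the molecules lie together as a single complex.

How high is the step? The calculation yields a barrier of 4.9 kcal/mol. The blind forecast of 3.0 kcal/mol for the barrier turned out 1.9 kcal/mol too low. For the step as a whole there is a reaction energy that comes to -0.2 kcal/mol between the path's two minima, the products staying together as one complex. At this level and between these minima, the driving force is smaller than the forecaster expected. Just one starting conformer and arrangement of the partners was followed.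

What do the two new bonds look like? The saddle point shows O6-H4 measuring 1.15 Å at the saddle point and H1-O3 at 1.44 Å in the transition structure. On the other side of the step stand O6-H4 at 1.00 Å at the end of the path and H1-O3 at 1.01 Å at the path's end.

How far has each bond changed at the saddle point? The Wiberg bond orders were computed with GFN2-xTB. For the new bonds the computed structure shows an O6-H4 bond order of 0.51 at the saddle and an H1-O3 bond order of 0.23. For the breaking bonds the same structure has an N1-H1 bond order of 0.66 and an N4-H4 bond order of 0.35. Beside these the pyridone part shows an O3-C8 bond order of 1.38.

The lengths of the breaking bonds remain. For the bond from the substrate's nitrogen, the computed values are N1-H1 at 1.05 Å at the reactant end and N1-H1 at 1.11 Å in the transition structure. The forecast of 1.15 Å for N1-H1 proved 0.04 Å too long.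

The pyridone's own bond to its proton comes next. In the calculation it has N4-H4 of length 1.05 Å at the path's start and N4-H4 at 1.36 Å in the transition state. The guess of 1.30 Å for N4-H4 came out 0.06 Å too short. The potential was trained to match ωB97M-V/def2-TZVPD. A fit to DFT on steps of this kind lowered the energy of the saddle point by three tenths of a kcal/mol. Zero-point energy is not part of the electronic energies, and a hydrogen moves in this step.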